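Let us start with what the forecaster could see, and what not. It had the two structures, the bonds that change, the method and the question. It had no number from any calculation. You are in the same position for the moment, so look at the reactant `C[C:6](N/[C:1](C)=[CH:4]/O)=[O:5]` and the product `C[C@:6]12N[C@@:1]1(C)[C@H:4](O)[O:5]2`.

What can you read off the drawings? C6 carries a methyl group, the nitrogen and a double bond to O5. C1 carries a methyl group, the same nitrogen and a double bond to C4, and C4 bears the hydroxyl group. In the product C6-C1 is a new bond, and C4-O5 is a new bond as well. C1-C4 drops to a single bond, and so does C6-O5. The four reacting atoms make a ring of four, and C6, the nitrogen and C1 make a ring of three that shares one edge with it.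

How did the forecaster go on from there? The forecaster reasoned that two small fused rings should make the product costly and the step strongly uphill. It reasoned that the transition state of an uphill step should look like the product, with both new bonds already fairly short. The forecaster thought that the enol would be nucleophilic at C1 and the amide carbonyl electrophilic at C6, so it expected the carbon-carbon bond to be the more advanced one. The oxygen was expected to swing in toward C4 across a somewhat longer distance. The forecaster held that a thermal four-membered closure of this kind should be electronically disfavoured, so it expected a barrier above those of ordinary pericyclic steps.

Now to the calculation, geometry first. According to it, the path runs in one stage. The saddle point it locates shows 1.66 Å for C6-C1 and 2.13 Å for C4-O5 at the transition state. Where do these two distances end up? The calculation gives C6-C1 at 1.48 Å at the product end of the path and C4-O5 at 1.45 Å.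

How far has each bond come in electronic terms? One convention is needed here: by bond order is meant the Wiberg bond order in the IAO basis, by charge the IAO charge, at B3LYP-D3(BJ)/def2-SVP. By that measure C6-C1 has made 65% of its change in bond order at the transition state, while C4-O5 has made 30% of its change in bond order. For the pair, the calculation finds that the two forming bonds have made 47% of their change in bond order on average. It also assigns a synchronicity of 0.63 at the transition state. And the charges? The calculation puts C4 with a charge of 0.03 e at the reactant end of the path and O5 with a charge of -0.49 e. At the saddle point it finds C4 with a charge of 0.27 e at the transition state and O5 with a charge of -0.60 e.

How high is the climb? A second convention comes in: unless something else is named, an energy here is an electronic energy at M06-2X/def2-TZVP on geometries from B3LYP-D3(BJ)/def2-SVP in the gas phase, and a barrier is counted from the minimum at the reactant end of the path. The calculation gives a barrier of 77.3 kcal/mol in electronic energy above the minimum at the reactant end of the path at M06-2X/def2-TZVP//B3LYP-D3(BJ)/def2-SVP in the gas phase. For the whole step it gives a reaction energy of 38.5 kcal/mol in electronic energy between the minima at the two ends of the path at M06-2X/def2-TZVP//B3LYP-D3(BJ)/def2-SVP in the gas phase. Does the choice of functional matter? The calculation finds that on this one geometry the barrier in electronic energy above the minimum at the reactant end of the path in the gas phase comes to 79.7 kcal/mol at B3LYP-D3(BJ)/def2-SVP, 75.0 kcal/mol at ωB97M-V/def2-TZVP and 77.3 kcal/mol at M06-2X/def2-TZVP.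

You can now go through the guesses one by one. On the carbon-carbon distance, the blind forecast of 1.90 Å for C6-C1 at the transition state came out 0.24 Å too long. On the carbon-oxygen distance, the forecast of 2.05 Å for C4-O5 came out 0.08 Å too short, which counts as a hit. On the look of the saddle point, the blind forecast that the transition state would be late does not hold: the saddle point is central. On the height, the blind forecast of 52.0 kcal/mol for the barrier in electronic energy above the minimum at the reactant end of the path at M06-2X/def2-TZVP//B3LYP-D3(BJ)/def2-SVP in the gas phase came out 25.3 kcal/mol too low.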